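Methyl groups sit on and next to the reacting atoms of this step, drawn as `Cc1cc[n:5]([CH3:4])[n:9]1>>Cc1cc[n:5][n:9]1[CH3:4]`. A carbon-nitrogen bond forms and a carbon-nitrogen bond breaks: this step and the other members of its class, steps that start from one molecule, taken from two public data sets and computed anew, share this pattern of bonds. The sorting looks at the changing bonds and at which of them share an atom, at nothing beyond in the molecule; the members hold up to 9 non-hydrogen atoms. The reactant `Cc1cc[n:5]([CH3:4])[n:9]1` is a dimethylpyrazole: a five-membered ring of three carbon atoms and two nitrogen atoms, N5 and N9, which are bonded to each other, drawn without formal charges. The methyl carbon C4 carries three hydrogen atoms and is bonded to N5. The ring nitrogen N5 has, as its other neighbours, N9 and a ring carbon that bears hydrogen. The ring nitrogen N9 bears no substituent, and its carbon neighbour in the ring carries the second methyl group. Three atoms react: C4, N5 and N9. C4 is the atom shared by the two changing bonds. C4-N5 breaks and C4-N9 forms in the same step, within one molecule. The product `Cc1cc[n:5][n:9]1[CH3:4]` is an isomer of the reactant. Its new bond is C4-N9: N9 now bears the methyl group of C4, N5 bears no substituent, and the two methyl groups stand on adjacent ring atoms. One level throughout, B3LYP-D3(BJ)/def2-SVP, gas phase, geometries and harmonic frequencies included; in this class one molecule passes through the saddle point; each barrier is taken from the minimum at the reactant end of the path. Vibrations keep half a quantum each even at absolute zero: the zero-point energy; its change on the way to the saddle point goes into the barrier. With zero-point energy the barrier of this step reads 69.8 kcal/mol, in electronic energy 71.8 kcal/mol: they differ by the correction, -2.0 kcal/mol. 49 steps of the class are counted: their median correction is -2.2 kcal/mol, and four of five run from -3.1 kcal/mol to -1.4 kcal/mol; this step's correction lies inside that range. A margin of 0.9 kcal/mol around the electronic barrier less 2.2 kcal/mol took in at least four in five of these steps: keep it for a further step. Tried on this step: 71.8 kcal/mol with 2.2 kcal/mol taken off comes to 69.6 kcal/mol; the calculation gives 69.8 kcal/mol: 0.2 kcal/mol off, inside the margin.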